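Bonds to make and break in `[BH3-:5][NH3+:9].C[C:2](C)=[N:1]c1ccc(Br)cc1>>[BH2:5][NH2:9].C[CH:2](C)[NH:1]c1ccc(Br)cc1`: H9-N1 and H5-C2 form, H9-N9 and B5-H5 break. As drawn, from left to right, this step is a transfer of two hydrogens from an amine borane to an imine. Now the partners, atom by atom, for my own later use. On the left, `[BH3-:5][NH3+:9]` is the amine borane, with boron B5 joined to nitrogen N9. As drawn, B5 carries a formal minus charge and three hydrogens, and N9 carries a formal plus charge and three hydrogens. H5 is one of the three on B5 and H9 is one of the three on N9; the other four hydrogens are spectators, with no bond of theirs among the changes. The other partner is the imine `C[C:2](C)=[N:1]c1ccc(Br)cc1`. C2 bears two methyl groups and a double bond to N1, and has no hydrogen. N1 bears the aryl group and has no hydrogen either. The aryl group is a benzene ring of six carbons, with a bromine para to the carbon that carries the imine nitrogen. The ring and the methyl groups are spectators too. H5 leaves B5 for C2 and H9 leaves N9 for N1, so each hydrogen crosses from one partner to the other. C2-N1 drops to a single bond. New on the right: `C[CH:2](C)[NH:1]c1ccc(Br)cc1`, where C2 now bears the former H5 and N1 now bears the former H9, and `[BH2:5][NH2:9]`, with two hydrogens on B5, two on N9, and no formal charges. Counted from the separated molecules: electronic energies, gas phase, geometries from B3LYP-D3(BJ)/def2-SVP throughout. +4.8 kcal/mol: by so much this step's barrier moves from B3LYP-D3(BJ)/def2-SVP, 5.3 kcal/mol, to B3LYP-D3(BJ)/def2-TZVP, 10.1 kcal/mol. Of its class 52 steps are computed alike: for them that move has a median of +4.4 kcal/mol, and eight of ten lie between +4.1 kcal/mol and +5.5 kcal/mol: this step lies inside that span. Add the class's median to a barrier at B3LYP-D3(BJ)/def2-SVP: in eight of ten or more of these steps the sum lay within 1.1 kcal/mol of the barrier at B3LYP-D3(BJ)/def2-TZVP; on a next step of the class allow for as much. This step's own sum, 9.7 kcal/mol, misses its barrier at B3LYP-D3(BJ)/def2-TZVP by 0.4 kcal/mol: within the allowance; with nothing added the two barriers lie 4.8 kcal/mol apart; this step is one of the 52 steps counted.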